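`C/[CH:6]=[CH:2]/[CH:5]=[CH2:3].C/[CH:7]=[CH:4]/[N+](=O)[O-]`

Six carbon atoms make up the ring in which everything changes at the saddle point: C3, C5, C2, C6, C7 and C4. Four of them come from the diene `C=C/C=C/C`, labelled `C/[CH:6]=[CH:2]/[CH:5]=[CH2:3]`, and two from the nitroalkene `C/C=C/[N+](=O)[O-]`, labelled `C/[CH:7]=[CH:4]/[N+](=O)[O-]`. Reading the drawn structures, C3-C4 forms and C6-C7 forms. C3-C5 drops to a single bond, C2-C6 drops to a single bond, and C4-C7 drops to a single bond, while C5-C2 rises to a double bond. The product `C[C@@H:7]1[C@H:6](C)[CH:2]=[CH:5][CH2:3][C@H:4]1[N+](=O)[O-]` is a cyclohexene that carries the nitro group on C4 and methyl groups on C6 and C7. The transition state is the exo one, and its structure, like those of the minima on both sides, was optimised at B3LYP-D3(BJ)/def2-SVP.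

What has to be known next? How high is the barrier at the level that produced the structures? What does each other level make of the same structures? And how far does each number stand from the starting one? Before any energy is named, the convention has to be fixed: energies are given in electronic energy at B3LYP-D3(BJ)/def2-SVP in the gas phase, unless something else is named, and a barrier is counted from the separated molecules.

For the level of the geometries itself, the calculation finds a barrier of 10.8 kcal/mol in electronic energy above the separated molecules at B3LYP-D3(BJ)/def2-SVP in the gas phase. A sceptic asks at once what the other levels give on those same geometries. The next level in line yields a barrier of 15.0 kcal/mol in electronic energy above the separated molecules at B3LYP-D3(BJ)/def2-TZVP//B3LYP-D3(BJ)/def2-SVP in the gas phase. What of the three levels still open? On the same geometries one obtains a barrier of 14.7 kcal/mol in electronic energy above the separated molecules at ωB97X-D/def2-SVP//B3LYP-D3(BJ)/def2-SVP in the gas phase. After it the answer is a barrier of 18.7 kcal/mol in electronic energy above the separated molecules at ωB97X-D/def2-TZVP//B3LYP-D3(BJ)/def2-SVP in the gas phase. The remaining level returns a barrier of 17.3 kcal/mol in electronic energy above the separated molecules at ωB97M-V/def2-TZVP//B3LYP-D3(BJ)/def2-SVP in the gas phase.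

The reaction energy deserves the same questioning. At the level of the geometries the step has a reaction energy of -44.4 kcal/mol in electronic energy between the separate, relaxed molecules of the two sides at B3LYP-D3(BJ)/def2-SVP in the gas phase. Next stands a reaction energy of -36.3 kcal/mol in electronic energy between the separate, relaxed molecules of the two sides at B3LYP-D3(BJ)/def2-TZVP//B3LYP-D3(BJ)/def2-SVP in the gas phase. Then come a reaction energy of -52.6 kcal/mol in electronic energy between the separate, relaxed molecules of the two sides at ωB97X-D/def2-SVP//B3LYP-D3(BJ)/def2-SVP in the gas phase and a reaction energy of -45.2 kcal/mol in electronic energy between the separate, relaxed molecules of the two sides at ωB97X-D/def2-TZVP//B3LYP-D3(BJ)/def2-SVP in the gas phase. The list closes with a reaction energy of -46.4 kcal/mol in electronic energy between the separate, relaxed molecules of the two sides at ωB97M-V/def2-TZVP//B3LYP-D3(BJ)/def2-SVP in the gas phase.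

Now the distances from the starting barrier, in the same order of levels. In electronic energy in the gas phase, the change from B3LYP-D3(BJ)/def2-SVP to B3LYP-D3(BJ)/def2-TZVP//B3LYP-D3(BJ)/def2-SVP raises the barrier, counted from the separated molecules, by 4.2 kcal/mol. In electronic energy in the gas phase, the change from B3LYP-D3(BJ)/def2-SVP to ωB97X-D/def2-SVP//B3LYP-D3(BJ)/def2-SVP raises the barrier, counted from the separated molecules, by 3.9 kcal/mol. In electronic energy in the gas phase, the change from B3LYP-D3(BJ)/def2-SVP to ωB97X-D/def2-TZVP//B3LYP-D3(BJ)/def2-SVP raises the barrier, counted from the separated molecules, by 7.9 kcal/mol. In electronic energy in the gas phase, the change from B3LYP-D3(BJ)/def2-SVP to ωB97M-V/def2-TZVP//B3LYP-D3(BJ)/def2-SVP raises the barrier, counted from the separated molecules, by 6.5 kcal/mol.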